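`O=[c:5]1[o:9][n:4][c:6](-[c:2]2ccc(-c3ccccc3Cl)cc2)[o:7]1`

C2-N4 has to form. C2-C6, N4-O9 and C5-O7 have to break. All of this stands in one drawing: `O=[c:5]1[o:9][n:4][c:6](-[c:2]2ccc(-c3ccccc3Cl)cc2)[o:7]1>>O=[C:5]=[O:9].Clc1ccccc1-c1cc[c:2]([N:4]=[C:6]=[O:7])cc1`. The step drawn here, read from left to right, is a loss of carbon dioxide from a dioxazolone to an isocyanate (the Lossen type).

The starting molecule has a ring of five atoms: C5, O9, N4, C6 and O7, in that order around the ring. C5 carries a carbonyl oxygen outside the ring and sits between the two ring oxygens, O9 and O7. N4 is joined to O9 by a single bond and to C6 by a double bond, and it carries no other group. C6 sits between N4 and O7, and its one substituent is the aryl group, attached through C2. C2 belongs to a benzene ring. The two ring carbons next to C2 each carry a hydrogen and nothing else. The carbon opposite C2 carries a second benzene ring, and that ring has a chlorine on the carbon next to the ring junction. The chlorine is attached to none of the labelled atoms.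

Now the step, bond by bond. C2-N4 forms, and the aryl group ends up on nitrogen. C2-C6 breaks, and C6 gives up the aryl group. N4-O9 breaks, which opens the ring between nitrogen and oxygen. C5-O7 breaks, which cuts the ring a second time, so it falls into two fragments. That makes one bond formed and three broken. Two further bonds change order: C6-O7 rises to a double bond, and O9-C5 rises to a double bond. The fragment with C5 and O9 also holds the old carbonyl oxygen, and it leaves as carbon dioxide, `O=C=O`. The other fragment holds C2, N4, C6 and O7. Its nitrogen now bears the aryl group and keeps its double bond to C6, and that gives the isocyanate `O=C=Nc1ccc(-c2ccccc2Cl)cc1`. Both benzene rings and the chlorine come through as drawn, and the reactant and both products are neutral molecules. What remains to ask is how far these four bonds have come at the saddle point.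

At B3LYP-D3(BJ)/def2-SVP in the gas phase: electronic energies, counted from the minimum at the reactant end of the path; a bond's progress is the share made of its change in Wiberg bond order between the path's two ends. The barrier comes to 42.2 kcal/mol, the reaction energy to -45.6 kcal/mol. The saddle point in numbers: C2-N4 2.13 Å (bond order 0.18), C2-C6 1.53 Å (bond order 0.85), N4-O9 1.94 Å (bond order 0.34) and C5-O7 2.06 Å (bond order 0.23). 45%: so far, on the mean, the four forming and breaking bonds have come at the saddle point; over 65 steps of the class, computed alike, the median is 45%, and the middle eight tenths run from 44% to 46%: this step lies at that median. Cut in two at their median reaction energy, -46.0 kcal/mol, these steps stand so: the more downhill half has its saddle points at a median of 45%, the other half at 46%: within a point of each other: in this class the two halves do not part; this step is of the less downhill half. Three classes computed alike, in the order of their median reaction energies, each with that median and with the median of how far the bonds have come at its saddle points: this step's own class, 65 steps: -46.0 kcal/mol, 45%; 43 steps of the kind a 4 pi electrocyclic ring closure of a pentadienyl cation: -19.5 kcal/mol, 29%; 409 steps of the kind a retro-hetero-Diels-Alder loss of carbon dioxide from a 3,6-dihydro-2-pyranone to a diene: -0.4 kcal/mol, 53%. A next step of this step's class has one point to allow for around the class's median: eight of ten or more of its steps keep within that.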